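`Br[C:7]([CH:3]=[C:6]=[O:10])=[O:5].C[CH:2]=[O:1]`

Let us start with the one place that changes: the group on C7. Five groups are tried there: bromo, pentafluorophenyl, cyanomethyl, trimethylsilyl and fluoro. Everything else stays put.

Take the bromo member as your model, `Br[C:7]([CH:3]=[C:6]=[O:10])=[O:5].C[CH:2]=[O:1]>>C[C@H:2]1[O:5][C:7](Br)=[CH:3][C:6](=[O:10])[O:1]1`. One partner is `O=C=CC(=O)Br`, and the other is the aldehyde `CC=O`, which is the same in all five members.

What has to happen? Two bonds form: O5-C2 and C6-O1. Look at what they join. O5 is the carbonyl oxygen on C7, C6 is the ketene carbon between C3 and O10, C2 is the carbonyl carbon of the aldehyde, and O1 is its oxygen. You can now walk round a closed chain: O5, C7, C3, C6, O1, C2 and back to O5.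

The other changes can be read off the drawing. C7-C3 rises to a double bond. O5-C7 drops to a single bond, C3-C6 drops to a single bond, and C2-O1 drops to a single bond. Nothing leaves: every atom of the two partners ends up in the product. The product `C[C@@H]1OC(=O)C=C(Br)O1` is drawn as a six-membered ring with two oxygens in it.

Now, what differs from member to member? Only the atom bound to C7 and what hangs on it. In `[O:10]=[C:6]=[CH:3][C:7](=[O:5])Br` and `[O:10]=[C:6]=[CH:3][C:7](=[O:5])F` a halogen sits directly on C7: these are the bromo and the fluoro member. In `[O:10]=[C:6]=[CH:3][C:7](=[O:5])c1c(F)c(F)c(F)c(F)c1F` and `N#CC[C:7](=[O:5])[CH:3]=[C:6]=[O:10]` a carbon sits there: a ring carbon in the pentafluorophenyl member, and in the cyanomethyl member a methylene carbon that carries the cyano group. In `C[Si](C)(C)[C:7](=[O:5])[CH:3]=[C:6]=[O:10]` a silicon sits there, carrying three methyl groups. In every member the group stands on C7, a ring atom next to O5 and C3, and it is bonded to neither C2 nor O1.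

That leaves three open questions. How high is the barrier for each member? Where on the path does the transition state stand? And which other quantity changes from member to member along with the barrier?

For the energies you need one convention: the level is ωB97M-V/def2-TZVP//B3LYP-D3(BJ)/def2-SVP in the gas phase and the energies are given in electronic energy, unless something else is named; a barrier is counted from the separated molecules. Begin with one pair. In the calculation, the barrier in electronic energy above the separated molecules at ωB97M-V/def2-TZVP//B3LYP-D3(BJ)/def2-SVP in the gas phase for the bromo member, 3.1 kcal/mol, is higher than that for the pentafluorophenyl member, 1.3 kcal/mol. Here is a second pair, again as computed: the barrier in electronic energy above the separated molecules at ωB97M-V/def2-TZVP//B3LYP-D3(BJ)/def2-SVP in the gas phase for the cyanomethyl member, 2.1 kcal/mol, and that for the trimethylsilyl member, 1.4 kcal/mol, are about the same. The fluoro member comes out with a barrier of 2.6 kcal/mol in electronic energy above the separated molecules at ωB97M-V/def2-TZVP//B3LYP-D3(BJ)/def2-SVP in the gas phase for the fluoro member. Across the five you are looking at a range of 1.8 kcal/mol between the lowest and the highest value of the barrier in electronic energy above the separated molecules at ωB97M-V/def2-TZVP//B3LYP-D3(BJ)/def2-SVP in the gas phase in the series.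

Before we look at the saddle points, one more convention: charges are IAO charges and bond orders are Wiberg bond orders in the IAO basis, at B3LYP-D3(BJ)/def2-SVP. Where do they stand on the path? The transition state is early in all five members.

How do the products compare with the starting molecules? The five members line up in rising order of the reaction energy in electronic energy between the separate, relaxed molecules of the two sides at ωB97M-V/def2-TZVP//B3LYP-D3(BJ)/def2-SVP in the gas phase: the trimethylsilyl member, -37.1 kcal/mol; the pentafluorophenyl member, -32.3 kcal/mol; the cyanomethyl member, -31.0 kcal/mol; the bromo member, -22.8 kcal/mol; the fluoro member, -20.1 kcal/mol. Among the five members, in every pair that differs in both, the lower barrier in electronic energy above the separated molecules at ωB97M-V/def2-TZVP//B3LYP-D3(BJ)/def2-SVP in the gas phase goes with the lower reaction energy between the separate, relaxed molecules of the two sides.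

Turn now to the transition state and to the new bond O5-C2. The optimised structures stand in rising order of the length of O5-C2 at the transition state: the fluoro member, 2.20 Å, and the bromo member, 2.22 Å, about the same; the trimethylsilyl member, 2.30 Å, and the cyanomethyl member, 2.31 Å, about the same; the pentafluorophenyl member, 2.36 Å. Among the five members, in every pair that differs in both, the lower barrier in electronic energy above the separated molecules at ωB97M-V/def2-TZVP//B3LYP-D3(BJ)/def2-SVP in the gas phase goes with the longer O5-C2 distance at the transition state.

And the other new bond, C6-O1? The five saddle points stand in rising order of the length of C6-O1 at the transition state: the bromo member, 1.81 Å, and the fluoro member, 1.82 Å, about the same; the cyanomethyl member, 2.04 Å; the pentafluorophenyl member, 2.08 Å; the trimethylsilyl member, 2.18 Å. Among the five members, in every pair that differs in both, the lower barrier in electronic energy above the separated molecules at ωB97M-V/def2-TZVP//B3LYP-D3(BJ)/def2-SVP in the gas phase goes with the longer C6-O1 distance at the transition state.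

Which of the two new bonds has come further in the two members with a halogen on C7? Take them in turn: at the transition state of the bromo member, C6-O1 is further along than O5-C2, and C6-O1 is further along than O5-C2 at the transition state of the fluoro member.

What about the charges on the two oxygens that are being bound? Take O1, the aldehyde oxygen: in rising order of the charge on O1 at the transition state: the trimethylsilyl member, -0.41 e; the cyanomethyl member, -0.37 e, and the pentafluorophenyl member, -0.37 e, about the same; the fluoro member, -0.33 e, and the bromo member, -0.32 e, about the same. And O5, the carbonyl oxygen on C7: in rising order of the charge on O5 at the transition state: the cyanomethyl member, -0.46 e, and the fluoro member, -0.45 e, and the trimethylsilyl member, -0.45 e, and the pentafluorophenyl member, -0.44 e, about the same; the bromo member, -0.40 e.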